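`CC(C)(C)[C:8]#[N+:6][N-:5]C.FC(F)[C:1]#[CH:9]`

Two bonds have to be made, C8-C1 and N5-C9, and the drawn reaction shows where they go: `CC(C)(C)[C:8]#[N+:6][N-:5]C.FC(F)[C:1]#[CH:9]>>CC(C)(C)[c:8]1[n:6][n:5](C)[cH:9][c:1]1C(F)F`. No bond is drawn as broken outright: every pair of atoms joined at the start stays joined. Take nothing on trust, though, and check the atoms one by one.

Start with the left partner, `C[N-:5][N+:6]#[C:8]C(C)(C)C`. C8 carries the tert-butyl group and is triply bonded to N6 as drawn. N6 bears a plus sign, and N5, which holds the methyl group, bears a minus sign. Now the right partner, `[CH:9]#[C:1]C(F)F`. C1 carries the difluoromethyl group, C9 carries a hydrogen, and a triple bond joins the two.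

Read the pairing with care: C8 goes to C1, the carbon with the difluoromethyl group, and N5 goes to C9, the terminal carbon. The tert-butyl group and the difluoromethyl group then stand on neighbouring ring carbons, C8 and C1, in `C[n:5]1[cH:9][c:1](C(F)F)[c:8](C(C)(C)C)[n:6]1`. That product holds a five-membered ring with two nitrogens side by side. C8-N6, N6-N5 and C1-C9 remain as links of the ring.

As drawn, from left to right, this step is a 1,3-dipolar cycloaddition of a nitrile imine to an alkyne.

A name settles nothing about heights or distances, and the terms for those need pinning down. What follows is electronic energy at B3LYP-D3(BJ)/def2-SVP in the gas phase, with each barrier counted from the complex of the two partners, wherever nothing else is named. Charges are IAO charges and bond orders are Wiberg bond orders in the IAO basis.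

Where, then, does the transition state lie on the way from the two partners to the ring? The transition state is reached at 21% of the stretch of the path in which the bonds change. Judged by how far the bond changes have come at the transition state, 15% on average (under 40% early, over 60% late), the transition state is early; the per cent of the stretch says where it lies on the way, which is another measure. How high is that saddle point? The climb comes out as a 6.3 kcal/mol barrier at B3LYP-D3(BJ)/def2-SVP in the gas phase, in electronic energy, above the complex of the two partners, with a 7.9 kcal/mol barrier at ωB97M-V/def2-TZVP//B3LYP-D3(BJ)/def2-SVP in the gas phase, in electronic energy, above the complex of the two partners right beside it. The path runs in one stage.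

A height alone proves little, so back to the atoms. C8 and C1 are one pair to watch, N5 and C9 the other: how close do they stand once the energy lies beneath that of the complex? At 49% of the stretch of the path in which the bonds change, the electronic energy at B3LYP-D3(BJ)/def2-SVP in the gas phase is 8.9 kcal/mol below the complex of the two partners, with C8-C1 at 2.13 Å (bond order 0.59), N5-C9 at 1.89 Å (0.67). Are those contacts bonds yet, or do C8-C1 and N5-C9 still have distance to lose? At 98% of that stretch the energy is -88.3 kcal/mol, with C8-C1 at 1.50 Å (bond order 1.21), N5-C9 at 1.38 Å (1.23). At 98% of that stretch the path is not yet at its end: the energy there lies 21.4 kcal/mol above the minimum at the product end of the path. The calculation gives a -109.7 kcal/mol reaction energy at B3LYP-D3(BJ)/def2-SVP in the gas phase, in electronic energy, between the minima at the two ends of the path.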